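Two bonds have to break in `COC(=O)Oc1cccc(-[n:8]2[n:2][n:4][c:1](C)[n:9]2)c1>>COC(=O)Oc1cccc([N-:8][N+:9]#[C:1]C)c1.[N:2]#[N:4]`: C1-N4 and N8-N2. Nothing new has to be joined between atoms that were apart. The reactant as drawn carries a five-membered ring of four nitrogens and one carbon. A methyl group stands on C1, and N8 bears the benzene ring with its methyl carbonate group. With both bonds broken, N2 and N4 leave as dinitrogen. The chain N8, N9, C1 remains on the benzene ring, drawn with a negative charge on N8, a positive charge on N9 and C1-N9 as a triple bond. The step drawn here, read from left to right, is a loss of dinitrogen from a 2,5-disubstituted tetrazole to a nitrile imine.

How high is the saddle point that separates the two ends of this step, and which number deserves the name of barrier? Does the answer depend on the kind of energy, and on where the count begins? Any figure needs its convention stated. Barriers are counted from the reactant at its lowest located minimum; unless something else is named they are given in electronic energy, in the gas phase, at ωB97M-V/def2-TZVP//B3LYP-D3(BJ)/def2-SVP. On that convention the calculation gives a barrier of 46.6 kcal/mol in electronic energy above the reactant at its lowest located minimum at ωB97M-V/def2-TZVP//B3LYP-D3(BJ)/def2-SVP in the gas phase.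

The same saddle point can now be read in other kinds of energy, one at a time, beginning with the vibrations of the molecule. Zero-point energy brings a barrier of 43.0 kcal/mol in electronic energy with zero-point energy above the reactant at its lowest located minimum at ωB97M-V/def2-TZVP//B3LYP-D3(BJ)/def2-SVP in the gas phase. Enthalpy comes next, with a barrier of 43.7 kcal/mol in enthalpy above the reactant at its lowest located minimum at ωB97M-V/def2-TZVP//B3LYP-D3(BJ)/def2-SVP in the gas phase.

The free energy of activation is the difference in Gibbs free energy between the saddle point and the starting state, the quantity that enters the rate expression of transition state theory. The harmonic treatment of all modes yields a barrier of 41.2 kcal/mol in free energy (harmonic, 1 atm) above the reactant at its lowest located minimum at ωB97M-V/def2-TZVP//B3LYP-D3(BJ)/def2-SVP in the gas phase. The treatment of the low modes is a further choice, and with it the computed figure becomes a barrier of 41.9 kcal/mol in free energy (low modes after Grimme, 1 atm) above the reactant at its lowest located minimum at ωB97M-V/def2-TZVP//B3LYP-D3(BJ)/def2-SVP in the gas phase. The standard state is another choice. Under the other standard state, the harmonic treatment has a barrier of 41.2 kcal/mol in free energy (harmonic, 1 M) above the reactant at its lowest located minimum at ωB97M-V/def2-TZVP//B3LYP-D3(BJ)/def2-SVP in the gas phase. The low-mode treatment, under that same standard state, has a barrier of 41.9 kcal/mol in free energy (low modes after Grimme, 1 M) above the reactant at its lowest located minimum at ωB97M-V/def2-TZVP//B3LYP-D3(BJ)/def2-SVP in the gas phase.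

From where is the climb counted? All the figures so far share the zero named above. The path itself offers a starting point of its own, and from it the calculation arrives at a barrier of 45.9 kcal/mol in electronic energy above the minimum at the reactant end of the path at ωB97M-V/def2-TZVP//B3LYP-D3(BJ)/def2-SVP in the gas phase.

Where does the step lead? The step has a reaction energy in electronic energy between the minima at the two ends of the path at ωB97M-V/def2-TZVP//B3LYP-D3(BJ)/def2-SVP in the gas phase that comes to 17.8 kcal/mol. It also has a reaction energy in electronic energy between the minima at the two ends of the path at B3LYP-D3(BJ)/def2-SVP in the gas phase that comes to 16.4 kcal/mol.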